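The bonds that must break and those that must change order carry their labels in the reaction `O=[S@@:6]1[O:5][CH2:3][CH:8]=[CH:1][C@@H:4]1c1c(F)c(F)c(F)c(F)c1F>>O=[S:6]=[O:5].Fc1c(F)c(F)c(/[CH:4]=[CH:1]/[CH:8]=[CH2:3])c(F)c1F`. The step drawn here, read from left to right, is a retro-hetero-Diels-Alder loss of sulfur dioxide from a sultine to a diene. Two bonds break: C4-S6 and C3-O5. No bond forms between atoms that are apart in the reactant. The other changes lie along bonds already present: C4-C1 rises to a double bond, C8-C3 rises to a double bond, O5-S6 rises to a double bond, and C1-C8 drops to a single bond. The reactant is a six-membered ring of four carbons, one oxygen and one sulfur, running S6, O5, C3, C8, C1, C4 and closing back on S6. S6 is a stereocentre: it bears an oxygen outside the ring by a double bond, and single bonds to O5 and C4. C4 is also a stereocentre, bearing one hydrogen and a pentafluorophenyl group besides its ring bonds to S6 and C1. C3 is a methylene carbon between O5 and C8. C8 and C1 each bear one hydrogen and share the only carbon-carbon double bond of the ring. The aryl ring has fluorine at each of its five free positions, and none of its own bonds changes. Two molecules emerge. In sulfur dioxide, S6 holds O5 and the other oxygen by double bonds. The open-chain diene has new double bonds at C4-C1 and C8-C3, with the aryl group on C4, trans to C8, and a terminal methylene at C3. Barriers from the reactant at its lowest located minimum, in electronic energy, in the gas phase, on geometries optimised at B3LYP-D3(BJ)/def2-SVP. Between B3LYP-D3(BJ)/def2-SVP and ωB97M-V/def2-TZVP this step's barrier moves by +6.5 kcal/mol: from 17.3 kcal/mol to 23.8 kcal/mol. Over 78 steps of the class, computed alike, that change has a median of +5.6 kcal/mol; its middle eight tenths run from +3.5 kcal/mol to +8.1 kcal/mol: this step lies inside that span. The barrier at B3LYP-D3(BJ)/def2-SVP with the class's median added came within 2.5 kcal/mol of the barrier at ωB97M-V/def2-TZVP in eight of ten or more of these steps: allow for as much on a next step of the class. Held against this step: the sum, 22.9 kcal/mol, lies 0.9 kcal/mol from the barrier at ωB97M-V/def2-TZVP, 23.8 kcal/mol: inside the allowance.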